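For the reaction `CCC(=O)c1ccc[n:7][c:6]1[N:8]=[N+:9]=[N-:4]>>CCC(=O)c1ccc[n:7]2[c:6]1[n:8][n:9][n:4]2`, which bonds change and how high is the barrier?

C6 is a carbon of a six-membered ring of five carbons and one nitrogen, and it carries the azide group through N8. Its two ring neighbours are N7, the ring nitrogen, and the ring carbon that bears the propanoyl group, so the azide and the ketone stand on adjacent ring carbons. N7 bears no substituent: as drawn in the reactant it has just its two ring bonds. The azide is a chain of three nitrogens, N8, N9 and N4, drawn with two double bonds, a formal plus on N9 and a formal minus on N4. N4 is the free end of that chain. Counting from N7 through C6, N8 and N9 to N4 gives a run of five atoms whose two ends are N7 and N4.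

One bond forms in this step: N7-N4. That closes the run into a ring. The product as drawn has a five-membered ring of four nitrogens and one carbon, fused to the six-membered ring of the reactant, and the two rings share two atoms. N7 now has three bonds to ring neighbours and stands at the fusion with C6. No bond breaks: the three azide nitrogens stay linked in their chain, and the new ring holds them. C6-N8, a single bond as drawn in the reactant, gains double-bond character. The drawn product carries no formal charges. The propanoyl group is drawn the same on both sides and stands outside the bonds that change. Reactant and product hold the same atoms, so the step is a ring closure within one molecule.

Each number in a solvent rests on single points at the gas-phase geometries, in electronic energy at B3LYP-D3(BJ)/def2-SVP, and is set against the gas phase; the barrier is counted from the minimum at the reactant end of the path; up to 0.5 kcal/mol counts as about the same. In the calculation, the ring closure has a barrier of 19.0 kcal/mol in the gas phase. For acetonitrile, the conductor-like model lowers the barrier by 0.6 kcal/mol; SMD lowers it by 1.3 kcal/mol. For toluene, the conductor-like model lowers the barrier by 0.3 kcal/mol; SMD lowers it by 0.9 kcal/mol: the first counts as about the same as in the gas phase. Between the two solvents in the conductor-like model the barrier differs by 0.3 kcal/mol, which counts as about the same. Charges are IAO charges. The labelled atoms are the ring nitrogen N7, its neighbour C6 and the three azide nitrogens N8, N9 and N4, and at them N7-N4 forms, C6-N8 gains double-bond character and the order of N9-N4 goes down. At the transition state the labelled atoms bear 0.36 e less charge, signs aside, than at the reactant end of the path. In every 100 steps computed alike whose labelled atoms bear over 0.10 e less charge, signs aside, at the transition state, acetonitrile in the conductor-like model lowers the barrier in 31, raises it in 34 and leaves it about the same in 35: this step belongs to the 31 with the lower barrier; in SMD acetonitrile lowers this step's barrier.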